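`O=c1o[cH:6][cH:8][cH:2][cH:4]1.CC(=O)/[CH:3]=[CH:9]/Cl`

A single group separates the two reactions: the substituent on C9, chloro in one member and trifluoromethyl in the other. The chloro member is drawn as `O=c1o[cH:6][cH:8][cH:2][cH:4]1.CC(=O)/[CH:3]=[CH:9]/Cl>>CC(=O)[C@@H:3]1[C@@H:6]2OC(=O)[C@@H:4]([CH:2]=[CH:8]2)[C@H:9]1Cl`, and the trifluoromethyl member as `O=c1o[cH:6][cH:8][cH:2][cH:4]1.CC(=O)/[CH:3]=[CH:9]/C(F)(F)F>>CC(=O)[C@H:3]1[C@H:6]2OC(=O)[C@H:4]([CH:2]=[CH:8]2)[C@@H:9]1C(F)(F)F`. Both begin from the ring `O=c1cccco1`. The partner is `CC(=O)/C=C/Cl` in the one case and `CC(=O)/C=C/C(F)(F)F` in the other.

Where does the group stand relative to the reacting atoms? It stands directly on an atom that gains a bond. C4-C9 forms, and C6-C3 forms in the same step. C4-C2 drops to a single bond, C8-C6 drops to a single bond, C9-C3 drops to a single bond, and C2-C8 rises to a double bond. C3 keeps its carbonyl group in both members. Two things are open: what this one exchange does to the barrier, and what it does at the transition state.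

How high is each barrier? The level here is ωB97M-V/def2-TZVP//B3LYP-D3(BJ)/def2-SVP in the gas phase and the kind of energy electronic energy, save where another is named; a barrier is measured from the separated molecules. From the trifluoromethyl member to the chloro member the barrier in electronic energy above the separated molecules at ωB97M-V/def2-TZVP//B3LYP-D3(BJ)/def2-SVP in the gas phase goes up by 3.6 kcal/mol, from 16.6 kcal/mol to 20.2 kcal/mol.

What does each transition state look like? Both are s-trans: the non-reacting carbonyl group on C3 has its oxygen on the side of its bond to C3 away from the double bond C9-C3. The bond orders are of Wiberg's kind, in the IAO basis and the charges are IAO charges, at B3LYP-D3(BJ)/def2-SVP.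

The group stands on C9. The bond to ask about next is therefore the new one at that carbon, C4-C9, set beside C6-C3. How far has each come in the two members? At the transition state of the trifluoromethyl member, C4-C9 and C6-C3 are about equally far along, and at the transition state of the chloro member, C6-C3 and C4-C9 are about equally far along. The two members are about the same in the share of its change in bond order that C4-C9 has made, the share of its change in bond order that C6-C3 has made, the charge on C4, the charge on C6 and the charge on C3, all at the transition state.

Where on the path does the saddle point stand? The transition state is central in both members.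

What remains at the transition state is the atom that carries the group. The charge on C9 at the transition state of the trifluoromethyl member, -0.18 e, is more negative than that at the transition state of the chloro member, -0.12 e.

Where does the step end, once both rings are closed and the bridged product stands? The reaction energy in electronic energy between the separate, relaxed molecules of the two sides at ωB97M-V/def2-TZVP//B3LYP-D3(BJ)/def2-SVP in the gas phase for the chloro member, -28.7 kcal/mol, is higher than that for the trifluoromethyl member, -31.7 kcal/mol.

And what do the two barriers come to with the method that produced the geometries? The barrier in electronic energy above the separated molecules at B3LYP-D3(BJ)/def2-SVP in the gas phase for the trifluoromethyl member, 11.7 kcal/mol, is lower than that for the chloro member, 16.3 kcal/mol.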